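Look at the two starting structures, the azide `Clc1ccc([N:7]=[N+:6]=[N-:1])cc1` and the lactone `O=C1OC[CH:8]=[CH:3]1`, and you have the fork in front of you. The azide offers two ends: N7, which carries the chlorinated aryl ring, and the terminal N1. The lactone offers the two carbons of its double bond: C3, joined to the carbonyl carbon, and C8, joined to the methylene end of the ring. Which nitrogen goes to which carbon? That is the whole difference between the paths.

Path 1 joins N7 to C3 and N1 to C8: `Clc1ccc([N:7]=[N+:6]=[N-:1])cc1.O=C1OC[CH:8]=[CH:3]1>>O=C1OC[C@H:8]2[N:1]=[N:6][N:7](c3ccc(Cl)cc3)[C@@H:3]12`. Path 2 swaps the partners and joins N7 to C8 and N1 to C3: `Clc1ccc([N:7]=[N+:6]=[N-:1])cc1.O=C1OC[CH:8]=[CH:3]1>>O=C1OC[C@H:8]2[N:7](c3ccc(Cl)cc3)[N:6]=[N:1][C@@H:3]12`. You can read the outcome off the drawings. Each product has a new five-membered ring of three nitrogens and two carbons, fused to the lactone ring. In the product of path 1 the aryl-bearing nitrogen sits on the carbon joined to the carbonyl carbon. In the product of path 2 it sits on the carbon joined to the methylene end. On either path two bonds form, C3-C8 drops to a single bond, and N7-N6 drops to a single bond.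

One convention before we go on: bond orders are Wiberg bond orders in the IAO basis and charges are IAO charges, at B3LYP-D3(BJ)/def2-SVP. Now, what do you want to know? How long are the new bonds at each transition state? How high is each barrier? And once you have both barriers, in what do the two transition states differ?

Take path 1. At its transition state the reacting atoms form a ring of five atoms, with N7 closing on C3 and N1 closing on C8. How do the two new bonds compare? N7-C3 at the transition state of path 1, 2.10 Å, is longer than N1-C8, 2.06 Å.

Now path 2, again with a ring of five atoms, this time with N7 closing on C8 and N1 closing on C3. Here N7-C8 at the transition state of path 2, 2.07 Å, is shorter than N1-C3, 2.12 Å. How far has each of these bonds come? N7-C8 and N1-C3 are about equally far along at the transition state of path 2. And where do the saddle points stand along their paths? The transition state is early in both paths.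

Time for energies, and you need the ground rules for them. The level is ωB97M-V/def2-TZVP//B3LYP-D3(BJ)/def2-SVP in the gas phase, the energies are given in electronic energy and a barrier is counted from the separated molecules, unless something else is named. How high are the two barriers, then? The barrier in electronic energy above the separated molecules at ωB97M-V/def2-TZVP//B3LYP-D3(BJ)/def2-SVP in the gas phase on path 1, 19.4 kcal/mol, and that on path 2, 19.1 kcal/mol, are about the same. Put as a gap, the barrier in electronic energy above the separated molecules at ωB97M-V/def2-TZVP//B3LYP-D3(BJ)/def2-SVP in the gas phase of path 2 and that of path 1 lie 0.3 kcal/mol apart, which counts as about the same. What is the verdict between them? Path 2 and path 1 lie too close to name a winner.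

What about the two products? The reaction energy in electronic energy between the separate, relaxed molecules of the two sides at ωB97M-V/def2-TZVP//B3LYP-D3(BJ)/def2-SVP in the gas phase on path 2, -24.5 kcal/mol, is higher than that on path 1, -25.6 kcal/mol.

Next, go back to the saddle points and compare the atoms that are bonding. Start with the aryl-bearing nitrogen: the charge on N7 at the transition state of path 1, -0.14 e, is more positive than that at the transition state of path 2, -0.17 e. Then take the terminal nitrogen, where the charge on N1 at the transition state of path 1, -0.16 e, is more negative than that at the transition state of path 2, -0.11 e. What do the two carbons carry? Path 1 has a charge of -0.17 e on C3 at the transition state of path 1 and a charge of -0.15 e on C8. Path 2 has a charge of -0.22 e on C3 at the transition state of path 2 and a charge of -0.10 e on C8.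

One more comparison remains for you to weigh, taken with the energies of the geometry calculation itself: the barrier in electronic energy above the separated molecules at B3LYP-D3(BJ)/def2-SVP in the gas phase on path 1, 12.2 kcal/mol, is lower than that on path 2, 13.7 kcal/mol.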